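In `CN[O:2][CH2:6][CH:4](C)[C:8](=O)O` the reacting atoms make a short chain. O2 is bonded on one side to a nitrogen that carries a methyl group and on the other side to the methylene carbon C6. C6 is joined to C4, which bears a methyl group and the carboxyl carbon C8. C8 in turn has its carbonyl oxygen and its hydroxyl group. The products are `C[CH:4]=[CH2:6]` and `CN[O:2][C:8](=O)O`. To get there, C8-O2 forms, C4-C8 breaks and C6-O2 breaks, while C4-C6 rises to a double bond. The carboxyl group thus leaves carbon for oxygen, and the three carbons that remain are released as the alkene. At the transition state the reacting atoms O2, C6, C4 and C8 form a ring of four atoms.

What would one expect from these structures alone? The forecaster reasoned that an exchange of this kind is poorly matched in orbital terms, and it reasoned that the climb should exceed that of ordinary pericyclic steps. The forecaster judged the bonds lost and the bonds made to be roughly in balance, so the products were expected near the reactant in energy. From that balance the forecaster inferred a central transition state. On the sequence, the forecaster argued that an oxygen bonded to nitrogen is unusually nucleophilic, so that the attack of O2 on C8 should open the path. The link from C4 to C8 was expected to give way only once the new bond was partly made. Such staggered events, the forecaster concluded, should give a path in two stages through one transition state.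

Two conventions are needed for following the path. On the energies, what follows is electronic energy at B3LYP-D3(BJ)/def2-SVP in the gas phase wherever nothing else is named, with each barrier counted from the minimum at the reactant end of the path. For the bonds, the bond orders are of Wiberg's kind, in the IAO basis.

The place to look at the reactant end is the distance across the ring from O2 to C8, set beside the two bonds that are to be given up: 4% into the stretch of the path in which the bonds change, the electronic energy at B3LYP-D3(BJ)/def2-SVP in the gas phase stands at 33.6 kcal/mol above the minimum at the reactant end of the path; C8-O2 is 2.01 Å long (bond order 0.13), C4-C8 is 1.58 Å long (0.90), C6-O2 is 1.45 Å long (0.92).

The next matter is where each bond passes its midpoint. In the calculation C8-O2 is half changed at 51% of the stretch of the path in which the bonds change, and C4-C8 is half changed at 53% of that stretch. For the third bond, C6-O2 is half changed at 48% of that stretch. Concerning the sequence, the blind forecast that C8-O2 would change before C4-C8 along the path does not hold: along the path C8-O2 and C4-C8 change together. The forecast that the path would run in two stages does not hold: along the path the bonds change in one stage.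

Where on this stretch is the top? The computed path shows that the transition state lies at 54% of the stretch of the path in which the bonds change. As to its position, the blind forecast that the transition state would be central holds: judged by how far the bond changes have come, the transition state is central.

The height of the saddle point comes out as a 70.7 kcal/mol barrier in electronic energy above the minimum at the reactant end of the path at B3LYP-D3(BJ)/def2-SVP in the gas phase. A single-point energy on the same geometry gives a 76.0 kcal/mol barrier in electronic energy above the minimum at the reactant end of the path at ωB97M-V/def2-TZVP//B3LYP-D3(BJ)/def2-SVP in the gas phase. On the height, the blind forecast of 55.0 kcal/mol for the barrier in electronic energy above the minimum at the reactant end of the path at B3LYP-D3(BJ)/def2-SVP in the gas phase was 15.7 kcal/mol too low.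

What remains is the product end, where the question is what is left of the two old bonds of the ring and how the new one to the carboxyl carbon stands: 100% into the stretch of the path in which the bonds change, the electronic energy at B3LYP-D3(BJ)/def2-SVP in the gas phase stands at 41.2 kcal/mol above the minimum at the reactant end of the path; C8-O2 is 1.41 Å long (bond order 0.92), C4-C8 is 2.57 Å long (0.02), C6-O2 is 2.32 Å long (0.03).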